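`[CH:9]#[CH:5].Brc1ccc(O[BH:7]Oc2ccc(Br)cc2)cc1>>Brc1ccc(O[B:7](Oc2ccc(Br)cc2)[CH:9]=[CH2:5])cc1`

`[CH:9]#[CH:5].C1CC1O[BH:7]OC1CC1>>C1CC1O[B:7](OC1CC1)[CH:9]=[CH2:5]`

One class holds both reactions shown: taken from left to right as drawn, either one is a hydroboration of an alkyne by a free monomeric borane, boron and hydrogen adding to one side over four centres.

The 4-bromophenyl member and the cyclopropyl member start from the same alkyne, whose two carbons are C9 and C5, each with one hydrogen of its own. The other molecule on the left-hand side is a borane in each case: the boron B7 holds the hydrogen H7 and two oxygen atoms. On the right-hand side stands one molecule, with B7 on C9 and the former H7 on C5. C5 now has two hydrogens, and C9 has one hydrogen and the boron.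

Setting the two sides against each other, both reactions show the same changes. Two bonds are new, C9-B7 and C5-H7. One bond is gone, B7-H7. C9-C5 is drawn as a triple bond on the left-hand side and as a double bond on the right-hand side.

The group that changes is the one on oxygen. In the 4-bromophenyl member, each of the two oxygen atoms on B7 carries a six-membered benzene ring with a bromine on the opposite corner of the ring. In the cyclopropyl member, each of these oxygen atoms carries a three-membered carbon ring. An oxygen atom stands between each such group and B7, on the left-hand side and on the right-hand side alike, and the group is bonded to none of C9, C5 or H7.

Which member has the lower, that is the more negative, reaction energy is said only for differences above 1.0 kcal/mol; both reaction energies are defined alike: the difference between the separate, relaxed molecules of the two sides, with the left-hand side subtracted; the level B3LYP-D3(BJ)/def2-SVP and electronic energy are common to the four reaction energies; the four numbers rest on the structures optimised in the gas phase.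

Taken in the gas phase, the reaction energy is -55.8 kcal/mol in the 4-bromophenyl member's case and -53.9 kcal/mol in the cyclopropyl member's: a difference of 1.9 kcal/mol, and the 4-bromophenyl member lies lower.

For the reaction energy in a conductor-like polarizable continuum model of toluene the calculation returns -54.4 kcal/mol for the 4-bromophenyl member and -52.5 kcal/mol for the cyclopropyl member, so that the 4-bromophenyl member lies 1.9 kcal/mol lower.

Subtracting the 4-bromophenyl member's reaction energy from the cyclopropyl member's gives the energy of a formal exchange: the cyclopropyl member's reaction forwards, the 4-bromophenyl member's backwards.

From the gas phase to the conductor-like model of toluene, +1.4 kcal/mol is the shift of the 4-bromophenyl member's reaction energy and +1.4 kcal/mol that of the cyclopropyl member's; the difference is +1.9 kcal/mol both times: unchanged to the tenth.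

For this class the count runs over 75 pairs, which draw on 50 reactions: this change of medium shifts a reaction energy by 1.1 kcal/mol and the difference within a pair by 0.2 kcal/mol, median sizes; in eight pairs out of ten the difference changes by at most 0.2 kcal/mol; 50 pairs can be ranked in the gas phase, and in the conductor-like model of toluene the ranking is unchanged in 49, reversed in none and lost, as too close, in 1; that count includes this pair.

For a pair of the class that was not counted, the difference in the conductor-like model of toluene can be put equal to the one in the gas phase, a rule that is off by 0.2 kcal/mol or less eight times out of ten; of the 50 ranked pairs the ranking survives in 49; single reaction energies are shifted at least twice as much, 1.1 kcal/mol against 0.2 kcal/mol in the median; the 0.2 kcal/mol reflects how the differences scatter, not how accurate the continuum model is.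

In this pair the difference is the same to the tenth at both settings, within the rule's 0.2 kcal/mol; and the 4-bromophenyl member keeps the lower reaction energy from the gas phase to the conductor-like model of toluene.

How often such an estimate holds was counted on some computed cases of the class; for further cases it may hold less often.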